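Question: for the ring closure `C/[CH:8]=[CH:7]\[N:1]=[NH+:3]/[C-:9](C)C>>C[CH:8]1[CH:7]=[N:1][NH:3][C:9]1(C)C`, what would a reader of the bare structures forecast for the barrier, for the length of the forming bond and for the position of the transition state, and what does the calculation give?

The forecaster thought of a chain that folds back on itself. As drawn, the reactant `C/[CH:8]=[CH:7]\[N:1]=[NH+:3]/[C-:9](C)C` is an open chain of five atoms, C9, N3, N1, C7 and C8. C9 carries a formal negative charge and two methyl groups, N3 carries a formal positive charge and a hydrogen, and C8 carries one methyl group. The product `CC1C=NNC1(C)C` is a five-membered ring without formal charges. The only bond marked as new is the one between the two chain ends.

The forecaster reasoned that joining the two ends would cancel the separated charges while nothing has to break. It concluded that the product should lie much lower in energy than the open chain. The forecaster argued that the two methyl groups on C9 would leave the negative end poorly stabilised and eager to close. The methyl group on C8 was expected to matter little. The forecaster pictured a closure that would need only a small rearrangement of the skeleton. From these points it inferred that the transition state should come early along the path, with the new bond still long. The barrier was expected to be low, and the forecaster thought that it would stem from curling the chain and from giving up some delocalisation at the negative carbon.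

Now to the calculated path. On its shape, the path has a single stage, and the saddle point on it carries a single imaginary frequency of 259i cm-1. The question of geometry concerns the two chain ends. The optimised saddle point has a C9-C8 distance of 2.83 Å at the transition state, against a C9-C8 distance of 1.56 Å at the product end of the path. For this separation, the blind forecast of 2.25 Å for C9-C8 at the transition state came out 0.58 Å too short.

How far have the bonds come at that point? A convention is needed here: bond orders are Wiberg bond orders in the IAO basis and charges are IAO charges, at B3LYP-D3(BJ)/def2-SVP. The saddle point shows C9-C8 with a bond order of 0.31 at the transition state and C9-N3 with a bond order of 1.31. Along the carbon side of the chain stand C8-C7 with a bond order of 1.47 and C7-N1 with a bond order of 1.47. Measured against its whole change, C9-C8 stands at 25% of its change in bond order. The charges on the two ends can be set side by side at both points of the path. In the calculation there is C9 with a charge of 0.08 e at the reactant end of the path and then C9 with a charge of 0.05 e at the transition state. The other end is C8 with a charge of -0.25 e at the reactant end of the path and C8 with a charge of -0.24 e at the transition state. Regarding the place of the saddle point on the path, the blind forecast that the transition state would be early holds: the saddle point is early.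

The energies remain, and they need their convention too: the level is M06-2X/def2-TZVP//B3LYP-D3(BJ)/def2-SVP in the gas phase and the energies are given in electronic energy, unless something else is named; a barrier is counted from the minimum at the reactant end of the path. From end to end the ring closure has a -39.6 kcal/mol reaction energy in electronic energy between the minima at the two ends of the path at M06-2X/def2-TZVP//B3LYP-D3(BJ)/def2-SVP in the gas phase. The climb to the saddle point comes out as a barrier of 33.0 kcal/mol in electronic energy above the minimum at the reactant end of the path at M06-2X/def2-TZVP//B3LYP-D3(BJ)/def2-SVP in the gas phase. The blind forecast of 12.0 kcal/mol for the barrier in electronic energy above the minimum at the reactant end of the path at M06-2X/def2-TZVP//B3LYP-D3(BJ)/def2-SVP in the gas phase came out 21.0 kcal/mol too low.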